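`CC(=O)/[CH:4]=[S+:5]/[O-:3].CS[CH:2]=[CH2:8]`

An acetyl group sits on C4 of `CC(=O)/[CH:4]=[S+:5]/[O-:3]`, directly beside the C4-S5 double bond, and S5 carries O3, with a formal positive charge on S5 and a formal negative charge on O3. A methylthio group sits on C2 of `CS[CH:2]=[CH2:8]`, while C8, at the other end of the C2-C8 double bond, is a methylene carbon. The two molecules meet in the step `CC(=O)/[CH:4]=[S+:5]/[O-:3].CS[CH:2]=[CH2:8]>>CS[C@@H:2]1[C@@H:4](C(C)=O)[S:5][O:3][CH2:8]1`. C4-C2 forms and O3-C8 forms, so two new bonds join the molecules, and a five-membered ring closes through C2, C4, S5, O3 and C8. C4-S5 drops to a single bond, and C2-C8 drops to a single bond. In the drawn product the acetyl group and the methylthio group stand on neighbouring ring carbons, and both formal charges are gone. As drawn, from left to right, this step is a 1,3-dipolar cycloaddition of a sulfine (a thiocarbonyl oxide) to an alkene. This sulfine has two forms, and this step starts from the one with the larger group on carbon across from the oxygen; its barrier and reaction energy count from that form alone.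

The saddle point is exo and s-cis, and its reacting atoms form a ring of five atoms. Exo here refers to the methylthio group, and s-cis to the carbonyl oxygen lying on the same side of its bond to C4 as the double bond C4-S5. How high does that saddle point stand above the separated molecules? What number does it take at other levels, on the same geometries? And where does the step end? The setting, unless another is named: electronic energy, ωB97M-V/def2-TZVP//B3LYP-D3(BJ)/def2-SVP, the gas phase, with a barrier measured from the separated molecules. The calculation places the saddle point at a barrier of 23.9 kcal/mol above the separated molecules, in electronic energy at ωB97M-V/def2-TZVP//B3LYP-D3(BJ)/def2-SVP in the gas phase.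

One set of structures, the saddle point and the minima on both sides as optimised at B3LYP-D3(BJ)/def2-SVP, gives a barrier in electronic energy above the separated molecules in the gas phase of 10.3 kcal/mol at B3LYP-D3(BJ)/def2-SVP, 20.3 kcal/mol at B3LYP/6-31G(d), 15.9 kcal/mol at M06-2X/6-311+G(d,p), 14.8 kcal/mol at M06-2X/6-31G(d) and 23.9 kcal/mol at ωB97M-V/def2-TZVP. How far does each new level stand from the geometry's own? Against that reference, in electronic energy in the gas phase, the change from B3LYP-D3(BJ)/def2-SVP to B3LYP/6-31G(d)//B3LYP-D3(BJ)/def2-SVP raises the barrier, counted from the separated molecules, by 10.0 kcal/mol. On the same footing, in electronic energy in the gas phase, the change from B3LYP-D3(BJ)/def2-SVP to M06-2X/6-311+G(d,p)//B3LYP-D3(BJ)/def2-SVP raises the barrier, counted from the separated molecules, by 5.6 kcal/mol. Likewise, in electronic energy in the gas phase, the change from B3LYP-D3(BJ)/def2-SVP to M06-2X/6-31G(d)//B3LYP-D3(BJ)/def2-SVP raises the barrier, counted from the separated molecules, by 4.5 kcal/mol.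

Now the end of the path. The step ends with a -25.0 kcal/mol reaction energy between the minima at the two ends of the path, in electronic energy at ωB97M-V/def2-TZVP//B3LYP-D3(BJ)/def2-SVP in the gas phase. The same path has a -26.5 kcal/mol reaction energy between the minima at the two ends of the path, in electronic energy at B3LYP-D3(BJ)/def2-SVP in the gas phase.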